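Bonds to make and break, as drawn in `COc1cccc([C:1]2=[CH:3][CH:5]=[CH:8][C@@H:2]2[SiH3:9])c1>>COc1cccc([C@@:1]2([SiH3:9])[CH:3]=[CH:5][CH:8]=[CH:2]2)c1`: Si9-C1 forms, Si9-C2 breaks. The step drawn here, read from left to right, is a [1,5]-sigmatropic shift of a silyl group around a cyclopentadiene ring.

Start with the reactant. It is a cyclopentadiene, a five-membered ring of carbons. Going round the ring the order is C1, C3, C5, C8, C2, and C2 joins back to C1. The two ring double bonds are drawn at C1-C3 and C5-C8. C2 is the one saturated ring carbon, and it bears the silyl group and one hydrogen. Its ring neighbour C1 is a double-bond carbon and bears the aryl group, a phenyl ring with a methoxy group meta to the point of attachment. C3, C5 and C8 each bear one hydrogen.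

Now the changes. The silicon leaves C2 and attaches to C1, the adjacent ring carbon, and it keeps its three hydrogens throughout. The two bonds to silicon are the only sigma bonds on the list of changes. Four ring bonds change order as well. C1-C3 drops to a single bond, and so does C5-C8. C3-C5 rises to a double bond, and so does C2-C8.

The aryl ring and its methoxy group carry no changing bond. In the product, the five-membered ring is still there, with new double bonds at C3-C5 and C2-C8. C1 is now the saturated ring carbon and bears both the silyl group and the aryl group, and C2 is a double-bond carbon with its one hydrogen.

Counted from the reactant at its lowest located minimum: electronic energies, gas phase, geometries from B3LYP-D3(BJ)/def2-SVP throughout. This step's barrier is 17.0 kcal/mol at B3LYP-D3(BJ)/def2-SVP and 14.4 kcal/mol at ωB97M-V/def2-TZVP: it moves by -2.6 kcal/mol. The 212 steps of its class computed alike show -1.7 kcal/mol in the median for that change, eight of ten between -2.6 kcal/mol and -1.3 kcal/mol: this step lies at the lower edge of that span. Add the class's median to a barrier at B3LYP-D3(BJ)/def2-SVP: in eight of ten or more of these steps the sum lay within 0.9 kcal/mol of the barrier at ωB97M-V/def2-TZVP; on a next step of the class allow for as much. For this step the sum is 15.3 kcal/mol and the barrier at ωB97M-V/def2-TZVP 14.4 kcal/mol: 0.9 kcal/mol apart, within the allowance.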